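Start with the drawing: `CC/[N:4]=[C:7](\C)[CH-:3][N+:1]#[C:5]C(OC)OC>>CC[n:4]1[c:7](C)[cH:3][n:1][c:5]1C(OC)OC`. On the left, N4 carries the ethyl group and is double-bonded to C7, which carries a methyl group. C7 is also bonded to C3, which has one hydrogen and a formal negative charge. C3 is bonded to N1, which has a formal positive charge and a triple bond to C5. C5 carries a carbon with two methoxy groups and one hydrogen. On the right, N1, C3, C7, N4 and C5 make up a five-membered ring, and the ethyl, methyl and methoxy-bearing groups are still on N4, C7 and C5. One bond forms, C5-N4, and it closes the ring. As drawn, from left to right, this step is a ring closure of a C-imidoyl nitrile ylide to an imidazole.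

What has to be known before any number here can be trusted? To begin with, where the structures come from. The saddle point and the minima on both sides were optimised at B3LYP-D3(BJ)/def2-SVP in gas phase, and every other level named below is a single point on those structures. How high is the barrier to this closure, and how far does its value differ from level to level? Any energy also needs a stated convention. Unless something else is named, barriers are counted from the reactant at its lowest located minimum and given in electronic energy, in the gas phase, at B3LYP-D3(BJ)/def2-SVP.

What does a change of level do to the barrier? Two of the single points share a functional and differ in basis set. With the first of these basis sets, from B3LYP-D3(BJ)/def2-SVP to M06-2X/6-311+G(d,p)//B3LYP-D3(BJ)/def2-SVP the barrier, counted from the reactant at its lowest located minimum, moves by 0.8 kcal/mol: the two values count as about the same; both barriers are in electronic energy in the gas phase. With the second, from B3LYP-D3(BJ)/def2-SVP to M06-2X/def2-TZVP//B3LYP-D3(BJ)/def2-SVP the barrier, counted from the reactant at its lowest located minimum, rises by 1.1 kcal/mol; both barriers are in electronic energy in the gas phase. The remaining three levels share a basis set and differ in functional. Taking the first of them, from B3LYP-D3(BJ)/def2-SVP to PBE0-D3(BJ)/def2-TZVP//B3LYP-D3(BJ)/def2-SVP the barrier, counted from the reactant at its lowest located minimum, moves by 0.5 kcal/mol: the two values count as about the same; both barriers are in electronic energy in the gas phase. For the second, from B3LYP-D3(BJ)/def2-SVP to ωB97M-V/def2-TZVP//B3LYP-D3(BJ)/def2-SVP the barrier, counted from the reactant at its lowest located minimum, moves by 0.2 kcal/mol: the two values count as about the same; both barriers are in electronic energy in the gas phase. And for the third, from B3LYP-D3(BJ)/def2-SVP to ωB97X-D/def2-TZVP//B3LYP-D3(BJ)/def2-SVP the barrier, counted from the reactant at its lowest located minimum, moves by 0.4 kcal/mol: the two values count as about the same; both barriers are in electronic energy in the gas phase.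

Shifts are only differences, and a careful reader will ask for the values behind them. In the calculation, one set of structures, the saddle point and the minima on both sides as optimised at B3LYP-D3(BJ)/def2-SVP, gives a barrier in electronic energy above the reactant at its lowest located minimum in the gas phase of 2.7 kcal/mol at B3LYP-D3(BJ)/def2-SVP, 3.5 kcal/mol at M06-2X/6-311+G(d,p), 3.8 kcal/mol at M06-2X/def2-TZVP, 3.2 kcal/mol at PBE0-D3(BJ)/def2-TZVP, 2.5 kcal/mol at ωB97M-V/def2-TZVP and 3.1 kcal/mol at ωB97X-D/def2-TZVP.

That leaves the other open question: what separates the two minima in energy, level by level? The closure comes with a -64.8 kcal/mol reaction energy at B3LYP-D3(BJ)/def2-SVP in the gas phase, in electronic energy, between the reactant and the product, each at its lowest located minimum. The first single point on those structures brings a -69.7 kcal/mol reaction energy at M06-2X/6-311+G(d,p)//B3LYP-D3(BJ)/def2-SVP in the gas phase, in electronic energy, between the reactant and the product, each at its lowest located minimum. The next brings a -68.8 kcal/mol reaction energy at M06-2X/def2-TZVP//B3LYP-D3(BJ)/def2-SVP in the gas phase, in electronic energy, between the reactant and the product, each at its lowest located minimum. Then comes a -68.4 kcal/mol reaction energy at PBE0-D3(BJ)/def2-TZVP//B3LYP-D3(BJ)/def2-SVP in the gas phase, in electronic energy, between the reactant and the product, each at its lowest located minimum. Beside it stands a -70.4 kcal/mol reaction energy at ωB97M-V/def2-TZVP//B3LYP-D3(BJ)/def2-SVP in the gas phase, in electronic energy, between the reactant and the product, each at its lowest located minimum. The remaining level gives a -69.0 kcal/mol reaction energy at ωB97X-D/def2-TZVP//B3LYP-D3(BJ)/def2-SVP in the gas phase, in electronic energy, between the reactant and the product, each at its lowest located minimum.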